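`C/[CH:3]=[CH:2]/O.C=[C:6](C)[C:9](C)=O`

The ring of atoms in which the bonds change is, at the saddle point, a ring of four carbon atoms, C2, C3, C9 and C6, in the reaction `C/[CH:3]=[CH:2]/O.C=[C:6](C)[C:9](C)=O>>C=[C:6](C)[C@@H:2](O)[C@H:3](C)[C:9](C)=O`. What changes in this step is this: two carbon-carbon bonds form, a carbon-carbon bond breaks and a carbon-carbon double bond becomes a single bond; the class of this step holds steps that start from two molecules, taken from a public data set and computed anew, that share one pattern of such changes with it. In the steps of one class the same bonds change and the same ones share an atom; the members have at most 10 non-hydrogen atoms. One molecule, `C/[CH:3]=[CH:2]/O`, is an enol with a chain of three carbon atoms. Its C2 bears a hydroxyl group and one hydrogen, its C3 bears a methyl group and one hydrogen, and these two atoms are joined by a double bond across which the hydroxyl and methyl groups stand trans. The other molecule, `C=[C:6](C)[C:9](C)=O`, is a ketone with a carbon-carbon double bond attached to its carbonyl carbon. Its C9 is that carbonyl carbon, bearing the oxygen and a methyl group. Its C6 is an alkene carbon, bearing a methyl group and a methylene end. A single bond, C9-C6, joins these two atoms, and in this step C9-C6 breaks. C9-C3 forms, joining the carbonyl carbon to the methyl-bearing carbon of the enol. C6-C2 forms, joining the alkene carbon of the ketone to the hydroxyl-bearing carbon of the enol. C2-C3 drops to a single bond. The product, `C=[C:6](C)[C@@H:2](O)[C@H:3](C)[C:9](C)=O`, is one open-chain ketone with C2 and C3 standing between C6 and C9. C6 now bears C2 in place of C9, and C9 bears C3 in place of C6. C2 and C3 are now saturated carbons, each a stereocentre as drawn.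

In this class two molecules meet at the saddle point; its barriers here are measured from the separated molecules, at B3LYP-D3(BJ)/def2-SVP, on that level's own geometries and harmonic frequencies, each gas ideal at 1 atm, 298.15 K. A free energy of activation holds more than the electronic barrier: the changes in zero-point energy and thermal enthalpy, and the entropy change times minus the temperature. +14.7 kcal/mol: that is the correction of this step, whose barrier is 55.4 kcal/mol in electronic energy and 70.1 kcal/mol in free energy. Taken alone the entropy term amounts to +14.7 kcal/mol; joining two freely moving molecules into one unit at the saddle point trades translation and rotation for vibration. In the 186 steps counted for this class the median correction is +13.8 kcal/mol, four in five from +12.2 kcal/mol to +15.2 kcal/mol; this step's correction lies inside that range. An estimate for a further step of the class: its electronic barrier and 13.8 kcal/mol on top, give or take 1.6 kcal/mol; at least four counted steps in five bear that out. Applied here the rule yields 69.2 kcal/mol, the calculation 70.1 kcal/mol; that leaves 0.9 kcal/mol, which is inside the margin.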